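What happens to the bonds of this cation when its ring closes, and how large a correction does the barrier of that step take?

Begin with the groups on the reacting atoms, as drawn here: `CC(C)(C)/[CH:5]=[C:6](\F)[C:4](=[OH+])[CH:9]=[CH2:8]>>CC(C)(C)[C@H:5]1[CH2:8][CH+:9][C:4](O)=[C:6]1F`.

The step drawn here, read from left to right, is a Nazarov cyclisation.

The reactant is an open chain of five carbons, running C5, C6, C4, C9, C8. C4 stands in the middle of that chain and carries the oxygen through a double bond; the oxygen bears one hydrogen and the positive formal charge. An alkenyl arm lies on each side of C4. On one side, C9 bears one hydrogen and is doubly bonded to C8, a methylene end with two hydrogens. On the other side, C6 bears the fluorine and is doubly bonded to C5, and C5 bears one hydrogen and a tert-butyl group.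

Now join the two ends of the chain. C8-C5 forms, a new carbon-carbon bond between the methylene end and the carbon that holds the tert-butyl group. C8-C9 drops to a single bond, and C6-C5 drops to a single bond.

The product is a five-membered carbocycle made of C5, C8, C9, C4 and C6. In it, C5 is a stereocentre holding its hydrogen and the tert-butyl group, C8 is a ring methylene, and C9 bears one hydrogen and the positive formal charge. C4 bears a neutral hydroxy group and is doubly bonded to C6, which keeps its fluorine.

Both barriers count from the reactant at its lowest located minimum, at B3LYP-D3(BJ)/def2-SVP in the gas phase, with geometries and harmonic frequencies of that level; in this class one molecule passes through the saddle point.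

The energy that vibrations keep at absolute zero, the zero-point energy, differs between starting point and saddle point: that difference is added.

This reaction's barrier: 21.2 kcal/mol in electronic energy, 20.6 kcal/mol with zero-point energy; the correction is -0.6 kcal/mol.

Four in five of 133 counted reactions of the class show a correction from -1.0 kcal/mol to -0.5 kcal/mol, median -0.8 kcal/mol.

For a further reaction of the class: its electronic barrier less 0.8 kcal/mol, margin 0.3 kcal/mol: enough in at least four of five counted reactions.

Here: 21.2 kcal/mol less 0.8 kcal/mol leaves 20.4 kcal/mol, against 20.6 kcal/mol computed: 0.2 kcal/mol apart, inside the margin.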